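The bonds to be made and broken, named by their atom labels, are drawn in the reaction `C[CH2:2][C:7](C)(CN[CH:4]=[O:9])[OH:8]>>C[CH2:2][CH:4](NC[C:7](C)=[O:8])[OH:9]`. This step is classed by the bonds that change in it: a carbon-carbon bond forms, a hydrogen-oxygen bond forms, a carbon-carbon bond breaks, a hydrogen-oxygen bond breaks, a carbon-oxygen single bond becomes a double bond and a carbon-oxygen double bond becomes a single bond; the other members are steps that start from one molecule, taken from two public data sets and computed anew, that share this pattern. In the steps of one class the same bonds change and the same ones share an atom; the members have at most 10 non-hydrogen atoms. The reactant is an open-chain tertiary alcohol that also holds a formamide group. C7 is the alcohol carbon: it bears a methyl group, an ethyl group attached through its methylene C2, the hydroxyl oxygen O8 with its hydrogen H8, and a methylene group that leads to a nitrogen. That nitrogen carries one hydrogen and the formyl carbon C4, which holds one hydrogen and the double-bonded oxygen O9. The ethyl group parts from C7 as C2-C7 breaks, and C4-C2 forms at the formyl carbon. H8 passes from one oxygen to the other: O8-H8 breaks and O9-H8 forms. At the saddle point the reacting atoms C2, C4, O9, H8, O8 and C7 form a ring of six atoms. C7-O8 rises to a double bond, and the product is a ketone at C7. C4-O9 drops to a single bond, and C4 in the product bears the ethyl group, a hydroxyl group made up of O9 and the former H8, and the nitrogen. Both barriers are electronic energies in the gas phase, counted from the minimum at the reactant end of the path, on geometries from B3LYP-D3(BJ)/def2-SVP. This step's barrier reads 84.1 kcal/mol at B3LYP/def2-SVP and 82.1 kcal/mol at B3LYP-D3(BJ)/def2-SVP, a move by -2.0 kcal/mol. That move has a median of -0.9 kcal/mol in its class (178 steps computed alike) and runs from -1.9 kcal/mol to 0.0 kcal/mol in eight of ten: this step lies under the lower end of that span. The class moves by -0.9 kcal/mol in the median, by less than its allowance; on a single step the median may help or not; what carries over to a next step computed alike is the barrier at B3LYP/def2-SVP plus the class's median, with an allowance of 1.0 kcal/mol, as an estimate of the barrier at B3LYP-D3(BJ)/def2-SVP: of the steps counted, eight of ten or more bear that out. This step's own barriers, 84.1 kcal/mol at B3LYP/def2-SVP and 82.1 kcal/mol at B3LYP-D3(BJ)/def2-SVP, differ by 2.0 kcal/mol; adding the median gives 83.2 kcal/mol and leaves 1.1 kcal/mol: outside the allowance. The 178 steps counted include this step.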